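`C[N-:6][N+:4]#[C:1]C(F)(F)F.N#C[C:2]#[C:7]C#N`

How far along its path does the saddle point of this step lie, and does the step go with its class?

Let us take it slowly, and begin with the ring of atoms in which the bonds change: at the saddle point the reacting atoms form a ring of five, with N6, N4 and C1 from one molecule and C2 and C7 from the other. The reaction as drawn carries those labels: `C[N-:6][N+:4]#[C:1]C(F)(F)F.N#C[C:2]#[C:7]C#N>>C[n:6]1[n:4][c:1](C(F)(F)F)[c:2](C#N)[c:7]1C#N`. The step drawn here, read from left to right, is a 1,3-dipolar cycloaddition of a nitrile imine to an alkyne.

Now read the structures one at a time. The nitrile imine `C[N-:6][N+:4]#[C:1]C(F)(F)F` offers a chain of three reacting atoms. N6 carries a methyl group and the formal negative charge. N4 stands in the middle of the chain and carries the formal positive charge; it is joined to N6 by a single bond and to C1 by a triple bond. C1 is the other end of the chain, and it bears a trifluoromethyl group. The alkyne `N#C[C:2]#[C:7]C#N` has its triple bond between C2 and C7, and each of these two carbons bears a cyano group.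

Walk round the ring: N6 to N4, N4 to C1, C1 to C2, C2 to C7, C7 back to N6. Three of these links stand in the reactants, and the other two are new. Two bonds form, C1-C2 and N6-C7, one at each end of the chain. No bond breaks in this step. In the product `C[n:6]1[n:4][c:1](C(F)(F)F)[c:2](C#N)[c:7]1C#N`, C1-N4 and C2-C7, each drawn triple at the start, are drawn as ring bonds, and the formal charges on N6 and N4 are gone from the drawing.

The groups stay where they were. At the new bond C1-C2, one carbon bears the trifluoromethyl group and the other a cyano group. At the new bond N6-C7, the nitrogen bears the methyl group and the carbon a cyano group. N4 bears no group at all.

Counted from the complex of the two partners, the energies are electronic, at B3LYP-D3(BJ)/def2-SVP in the gas phase; how far a bond has come is measured by the share made of its change in Wiberg bond order from end to end of the path. This step's barrier is 6.1 kcal/mol and its reaction energy -106.7 kcal/mol. At the saddle point C1-C2 measures 2.30 Å (bond order 0.23) and N6-C7 measures 2.44 Å (bond order 0.17). There the two forming bonds have come 15% of their way on the mean; in its class, 149 steps computed alike, the median is 15% and eight of ten lie between 13% and 17%: this step lies inside that span. Of these steps the half with a reaction energy of -107.9 kcal/mol or under has its saddle points at a median of 14%, the other half at 16%: 2 points apart, the more downhill half the less far along, but step by step the tie is weak (a correlation of +0.44 between reaction energy and progress; under +0.50): in this class the two halves do not part clearly; this step is of the less downhill half. Beside two other classes computed alike, from the most downhill on, each with its median reaction energy and the median of how far the bonds have come at its saddle points: this step's own class, 149 steps: -107.9 kcal/mol, 15%; 90 steps of the kind a Wolff rearrangement: -23.2 kcal/mol, 40%; 42 steps of the kind a Chugaev elimination: +2.6 kcal/mol, 45%. A next step of this step's class has 2 points to allow for around the class's median: eight of ten or more of its steps keep within that. At the more reliable ωB97M-V/def2-TZVP the median reaction energy for the Wolff rearrangement would be about -33 kcal/mol in place of -23.2 kcal/mol.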